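`c1ccc(-c2cc[c:7]([N+:1]#[C-:2])cc2)nc1`

How does C7 trade its bond to N1 for a bond to C2 in this molecule?

Begin at the reactant end of the path, where every bond stands as drawn on the left of the reaction: `c1ccc(-c2cc[c:7]([N+:1]#[C-:2])cc2)nc1>>c1ccc(-c2cc[c:7]([C:2]#[N:1])cc2)nc1`. As drawn, from left to right, this step is a rearrangement of an isocyanide to a nitrile.

Read the left side atom by atom. C7 is a carbon of a six-membered benzene ring. The ring atom opposite C7 carries a pyridine ring, joined through the carbon next to the ring nitrogen. On C7 sits N1, with a formal plus charge, and N1 is joined by a triple bond to C2, which has a formal minus charge and stands at the outer end of the group. So the atom bonded to the ring is the nitrogen, and the carbon is the outer atom.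

Now the right side. C7 carries C2, and C2 is joined by a triple bond to N1, which has become the outer atom of a cyano group with no formal charges. Everything else in the molecule is drawn the same on both sides. Comparing the two drawings leaves two bond changes: C7-C2 forms, and C7-N1 breaks. N1 and C2 stay joined in both drawings.

That leaves several questions open. How many stages does the path run in? Where along the path does the transition state lie? Do the two bond changes run together or one after the other? And how high is the barrier?

Two conventions come next, to be clear on what the numbers mean. The level is B3LYP-D3(BJ)/def2-SVP in the gas phase and the energies are given in electronic energy, unless something else is named; a barrier is counted from the minimum at the reactant end of the path. The charges are IAO charges and the bond orders are of Wiberg's kind, in the IAO basis.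

The atoms to watch are C7, N1 and C2. In the calculation, at 2% of the stretch of the path in which the bonds change the electronic energy at B3LYP-D3(BJ)/def2-SVP in the gas phase is 19.8 kcal/mol above the minimum at the reactant end of the path, with C7-C2 at 2.28 Å (bond order 0.05), C7-N1 at 1.42 Å (0.97).

Keep your eye on the same three atoms as we go on toward the top of the path. How many stages are there? The path runs in one stage. Where is the transition state? The transition state lies at 63% of the stretch of the path in which the bonds change, and judged by how far the bond changes have come, the transition state is late. And what of the two bond changes? C7-C2 is half changed at 53% of the stretch of the path in which the bonds change, and C7-N1 is half changed at 57% of that stretch.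

Now for the height of the pass. The climb comes out as a barrier of 42.0 kcal/mol in electronic energy above the minimum at the reactant end of the path at B3LYP-D3(BJ)/def2-SVP in the gas phase. Beside it stands a barrier of 37.3 kcal/mol in electronic energy above the minimum at the reactant end of the path at ωB97M-V/def2-TZVP//B3LYP-D3(BJ)/def2-SVP in the gas phase.

What remains to look at is the pair of bonds on C7 at the top of the path. Here, at 63% of the stretch of the path in which the bonds change the electronic energy at B3LYP-D3(BJ)/def2-SVP in the gas phase is 42.0 kcal/mol above the minimum at the reactant end of the path, with C7-C2 at 1.63 Å (bond order 0.69), C7-N1 at 1.78 Å (0.45). The point at 63% of that stretch is not the path's end: its energy stands 61.3 kcal/mol above the minimum at the product end of the path. For the whole step the calculation finds a reaction energy in electronic energy between the minima at the two ends of the path at B3LYP-D3(BJ)/def2-SVP in the gas phase that comes to -19.3 kcal/mol.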